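`[CH:1]#[N+:2][O-:4].CC[C:5](C(C)(C)C)=[S:7]>>CC[C@:5]1(C(C)(C)C)[O:4][N:2]=[CH:1][S:7]1`

`Br[C:1]#[N+:2][O-:4].CC[C:5](C(C)(C)C)=[S:7]>>CC[C@@:5]1(C(C)(C)C)[O:4][N:2]=[C:1](Br)[S:7]1`

The two reactions shown share their class: either one, taken from left to right as drawn, is a 1,3-dipolar cycloaddition of a nitrile oxide to a thiocarbonyl group.

The single change between the two structures stands on C1: the hydrogen member has a hydrogen atom there, the bromo member a bromine atom. On the left-hand side of each reaction stand two separate molecules. One is a nitrile oxide, the chain C1, N2, O4, with a triple bond C1-N2, a formal positive charge on N2 and a formal negative charge on O4. The other is the thiocarbonyl compound, in which C5 carries a double bond to S7, an ethyl group and a tert-butyl group. On the right-hand side stands one molecule, a ring of five atoms running C5, O4, N2, C1, S7 and back to C5. Two bonds exist there that the left-hand side lacks: C1-S7 and O4-C5. No bond of the left-hand side is gone outright. C1-N2 drops from a triple to a double bond, S7-C5 drops to a single bond, and the formal charges on N2 and O4 are gone. The changed group stands directly on C1, an atom whose bonds change: on the left-hand side at the carbon end of the nitrile oxide, on the right-hand side at the ring carbon bonded to N2 and S7.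

What is compared throughout is the reaction energy at B3LYP-D3(BJ)/def2-SVP in the gas phase; one definition serves both members: right-hand side less left-hand side, taken between the separate, relaxed molecules of the two sides; the structures of reactants and products were optimised once, at B3LYP-D3(BJ)/def2-SVP, and their harmonic frequencies come from that level too; lower means further towards the negative; at 1.0 kcal/mol or less apart, two reaction energies are too close to call; each free energy is that of ideal gases at 1 atm and 298.15 K; a product that is one molecule has less free motion than the two reactants had, and only the free energy counts that loss of entropy.

In electronic energy the hydrogen member shows a reaction energy of -42.5 kcal/mol, the bromo member one of -48.2 kcal/mol: a difference of 5.7 kcal/mol, and the bromo member lies lower.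

The hydrogen member's reaction energy in free energy amounts to -26.2 kcal/mol, the bromo member's to -32.0 kcal/mol: the bromo member is lower in reaction energy by 5.8 kcal/mol.

Subtracting the hydrogen member's reaction energy from the bromo member's gives the energy of a formal exchange: the bromo member's reaction forwards, the hydrogen member's backwards.

The shifts from electronic energy to free energy are +16.3 kcal/mol (the hydrogen member) and +16.2 kcal/mol (the bromo member); with its sign, the difference is -5.7 kcal/mol before and -5.8 kcal/mol after the change, 0.1 kcal/mol apart.

The count for this class covers 83 pairs built from 59 reactions: one reaction energy shifts by 16.4 kcal/mol and a pair's difference by 0.8 kcal/mol (median sizes); in eight pairs out of ten the difference changes by 1.0 kcal/mol at most; of 55 pairs with a lower member in electronic energy, that member is still the lower in free energy in 53, the other one in none, and the call is too close in 2; that count includes this pair.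

For a pair of the class that was not counted, the difference in electronic energy serves as the estimate in free energy, to within 1.0 kcal/mol eight times out of ten; in 53 of the 55 ranked pairs the lower member stays the same; for a single reaction energy the median shift is 16.4 kcal/mol, two times the difference's 0.8 kcal/mol or more; agreement between the two settings is counted; the accuracy of the harmonic treatment is a separate matter.

This pair: a change of 0.1 kcal/mol in the difference, within the 1.0 kcal/mol that covers eight pairs in ten; and the bromo member keeps the lower reaction energy from electronic energy to free energy.

How often such an estimate holds was counted on some computed cases of the class; for further cases it may hold less often.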